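The starting material `C[n:9]1[n:3][cH:2]o[c:8]1=O` is a five-membered ring. N9 carries a methyl group and sits between N3 and the carbonyl carbon C8. C2 bears a hydrogen, is drawn with a double bond to N3, and is joined through the ring oxygen to C8. In the product `C/[N:9]=[N:3]/[CH:2]1O[C:8]1=O` the methyl group is still on N9, but N9 and N3 now stand outside a three-membered ring made of C2, the oxygen and C8, and C8 keeps its carbonyl oxygen.

Reading one drawing against the other gives the bond changes. N9-C8 breaks, and C8-C2 forms, so the small ring closes. N9-N3 rises to a double bond, and C2-N3 drops to a single bond. At the saddle point the reacting atoms C2, N3, N9 and C8 form a ring of four atoms.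

How high is the climb for this rearrangement, and what does the product cost against the starting ring? How does each answer move when the functional and the basis set are changed? A word on bookkeeping is needed to begin with: barriers are counted from the minimum at the reactant end of the path; unless something else is named they are given in electronic energy, in the gas phase, at B3LYP-D3(BJ)/def2-SVP.

For the geometry's own level the calculation gives a barrier of 95.8 kcal/mol in electronic energy above the minimum at the reactant end of the path at B3LYP-D3(BJ)/def2-SVP in the gas phase. Leaving the same structures untouched, the calculation gives a barrier of 95.2 kcal/mol in electronic energy above the minimum at the reactant end of the path at B3LYP/def2-SVP//B3LYP-D3(BJ)/def2-SVP in the gas phase. Next comes a barrier of 98.5 kcal/mol in electronic energy above the minimum at the reactant end of the path at M06-2X/def2-TZVP//B3LYP-D3(BJ)/def2-SVP in the gas phase. The remaining functional gives a barrier of 96.6 kcal/mol in electronic energy above the minimum at the reactant end of the path at ωB97M-V/def2-TZVP//B3LYP-D3(BJ)/def2-SVP in the gas phase.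

Now the cost of the product. The calculation gives a reaction energy of 61.5 kcal/mol in electronic energy between the minima at the two ends of the path at B3LYP-D3(BJ)/def2-SVP in the gas phase. Then comes a reaction energy of 60.4 kcal/mol in electronic energy between the minima at the two ends of the path at B3LYP/def2-SVP//B3LYP-D3(BJ)/def2-SVP in the gas phase. The other two entries are a reaction energy of 59.6 kcal/mol in electronic energy between the minima at the two ends of the path at M06-2X/def2-TZVP//B3LYP-D3(BJ)/def2-SVP in the gas phase and a reaction energy of 58.4 kcal/mol in electronic energy between the minima at the two ends of the path at ωB97M-V/def2-TZVP//B3LYP-D3(BJ)/def2-SVP in the gas phase.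

That leaves the shifts of the barrier, taken in the same order. According to the calculation, going from B3LYP-D3(BJ)/def2-SVP to B3LYP/def2-SVP//B3LYP-D3(BJ)/def2-SVP, in electronic energy in the gas phase, moves the barrier, counted from the minimum at the reactant end of the path, by 0.6 kcal/mol, which counts as about the same. Going from B3LYP-D3(BJ)/def2-SVP to M06-2X/def2-TZVP//B3LYP-D3(BJ)/def2-SVP, in electronic energy in the gas phase, raises the barrier, counted from the minimum at the reactant end of the path, by 2.7 kcal/mol. Going from B3LYP-D3(BJ)/def2-SVP to ωB97M-V/def2-TZVP//B3LYP-D3(BJ)/def2-SVP, in electronic energy in the gas phase, moves the barrier, counted from the minimum at the reactant end of the path, by 0.8 kcal/mol, which counts as about the same.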